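In `C=CC[N+:8](=[CH2:4])[O-:3].COC(=O)[CH:7]=[CH2:6]>>C=CC[N:8]1[CH2:4][CH2:6][C@@H:7](C(=O)OC)[O:3]1`, two bonds have to be made: C4-C6 and O3-C7. No bond breaks outright as drawn. C4-N8 drops to a single bond, and C6-C7 drops to a single bond. N8-O3 is drawn as a single bond on both sides of the arrow. The molecule on the left is a nitrone: N8 carries the allyl group, a double bond to the methylene carbon C4 and a single bond to O3, and the drawing gives N8 a formal positive charge and O3 a formal negative charge. C4, N8 and O3 make a chain of three atoms. The molecule on the right is methyl acrylate: C6 is the terminal methylene carbon of its double bond, and C7 is the carbon that carries the ester group and one hydrogen. The chain has two ends, C4 and O3, and the alkene has two carbons, C6 and C7, so each end of the chain can meet one alkene carbon and a ring closes. The labels say which end meets which: C4 bonds to the methylene carbon C6, and O3 bonds to C7, the carbon bearing the ester group. Both new bonds belong to the same step. The product as drawn holds a ring of five atoms, running N8, C4, C6, C7, O3 and back to N8. The formal charges on N8 and O3 are gone there, and N8 has three single bonds. C7 is a stereocentre, bonded to O3, C6, the ester group and hydrogen. The allyl double bond and the ester group appear unchanged on the product side. At the saddle point the reacting atoms form a ring of five atoms, and the transition state is exo, with the ester carbonyl group s-cis to the reacting C6-C7 double bond. How high is the barrier of this step?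

No structure was relaxed in a solvent: each number there rests on single points at the gas-phase geometries and is set against the gas phase; energies are electronic, at B3LYP-D3(BJ)/def2-SVP, the barrier counted from the complex of the two partners; 0.5 kcal/mol or less counts as about the same. The calculation finds a barrier of 9.8 kcal/mol in the gas phase. The conductor-like model leaves the barrier unchanged to the tenth of a kcal/mol in acetonitrile and leaves it unchanged to the tenth of a kcal/mol in toluene: both count as about the same as in the gas phase. SMD lowers the barrier by 0.7 kcal/mol in acetonitrile and lowers it by 0.4 kcal/mol in toluene: the second counts as about the same as in the gas phase. Between the conductor-like model and SMD the barrier differs most for acetonitrile: by 0.7 kcal/mol, SMD's being the lower. Charges are IAO charges. The labelled atoms are O3, N8 and the methylene carbon C4 of the nitrone and the two alkene carbons C6 and C7 of methyl acrylate; C4-C6 and O3-C7 form at them, C4-N8 drops to a single bond, and C6-C7 drops to a single bond. Signs aside, the labelled atoms bear 0.26 e less charge at the transition state than at the reactant end of the path. In every 100 of the 7,221 steps computed alike whose labelled atoms bear over 0.10 e less charge, signs aside, at the transition state, acetonitrile in the conductor-like model lowers the barrier in 31, raises it in 32 and leaves it about the same in 37: this step belongs to the 37 with about the same barrier; in SMD acetonitrile lowers this step's barrier.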